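`C[C:8]#[C:7]C.C[B:6](Cl)[Cl:5]`

Each carbon of the triple bond in this alkyne carries one methyl group, and the boron partner carries a methyl group and two chlorine atoms on B6: `C[C:8]#[C:7]C.C[B:6](Cl)[Cl:5]>>C/[C:8](=[C:7](\C)[Cl:5])[B:6](C)Cl`. The step drawn here, read from left to right, is a haloboration of an alkyne, boron and the halogen adding to one side over four centres. C8 and C7 are the two alkyne carbons, alike as drawn, each with its methyl group as the only substituent. B6 has three neighbours and takes up the alkyne at C8, where the bond C8-B6 forms. One of its chlorines, Cl5, crosses to the other end of the alkyne: B6-Cl5 breaks and C7-Cl5 forms. C8-C7 drops to a double bond. The product is an alkene in which C8 now bears boron and C7 bears chlorine, with B6 and Cl5 drawn on the same side of the double bond. Gas phase, electronic energies, barriers from the separated molecules; the geometries come from B3LYP-D3(BJ)/def2-SVP. 10.8 kcal/mol at B3LYP-D3(BJ)/def2-SVP, 13.8 kcal/mol at ωB97M-V/def2-TZVP: this step's barrier moves by +3.0 kcal/mol between the two. Eight of ten of the 53 steps of its class computed alike show a move between +2.6 kcal/mol and +4.9 kcal/mol, with a median of +4.2 kcal/mol: this step lies inside that span. The barrier at ωB97M-V/def2-TZVP of a next step computed alike is estimated by its barrier at B3LYP-D3(BJ)/def2-SVP with the class's median added, give or take 1.6 kcal/mol: eight of ten or more of the counted steps lay inside. Left as it stands, this step's 10.8 kcal/mol at B3LYP-D3(BJ)/def2-SVP lies 3.0 kcal/mol from its barrier at ωB97M-V/def2-TZVP; with the median added the sum reads 15.0 kcal/mol and misses by 1.2 kcal/mol: within the allowance. This step belongs to the 53 steps counted.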